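On the diazo side of `CC(=O)[CH:6]=[N+:7]=[N-:5].CC(=O)N(C)C[C:4]#[CH:8]>>CC(=O)N(C)C[C:4]1=[CH:8][N:5]=[N:7][C@@H:6]1C(C)=O`, C6 carries an acetyl group and one hydrogen, and N7 and N5 extend from it as the diazo chain. On the alkyne side, C8 bears a hydrogen, while C4 bears a methylene group joined to the nitrogen of an amide, which also holds a methyl group. Two bonds form, C6-C4 and N5-C8, and they close a ring of five atoms. C6-N7 drops to a single bond, and C4-C8 drops to a double bond. As drawn, from left to right, this step is a 1,3-dipolar cycloaddition of a diazo compound to an alkyne.

How high is the barrier of this step? And does one saddle point carry one number, or several? The setting, unless another is named: electronic energy, ωB97M-V/def2-TZVP//B3LYP-D3(BJ)/def2-SVP, the gas phase, with a barrier measured from the separated molecules. Here the calculation arrives at a barrier of 15.9 kcal/mol in electronic energy above the separated molecules at ωB97M-V/def2-TZVP//B3LYP-D3(BJ)/def2-SVP in the gas phase.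

What becomes of that number when vibrations enter? Zero-point energy is the vibrational energy that a molecule retains in its lowest vibrational state. With this term the step has a barrier of 17.3 kcal/mol in electronic energy with zero-point energy above the separated molecules at ωB97M-V/def2-TZVP//B3LYP-D3(BJ)/def2-SVP in the gas phase. Enthalpy is the next kind of energy, and for it the step shows a barrier of 16.5 kcal/mol in enthalpy above the separated molecules at ωB97M-V/def2-TZVP//B3LYP-D3(BJ)/def2-SVP in the gas phase.

And free energy? The harmonic treatment brings a barrier of 31.4 kcal/mol in free energy (harmonic, 1 atm) above the separated molecules at ωB97M-V/def2-TZVP//B3LYP-D3(BJ)/def2-SVP in the gas phase. The barrier, counted from the separated molecules, rises by 15.5 kcal/mol when free energy (harmonic, 1 atm) takes the place of electronic energy at B3LYP-D3(BJ)/def2-SVP in the gas phase. Treating the low modes after Grimme brings a barrier of 31.6 kcal/mol in free energy (low modes after Grimme, 1 atm) above the separated molecules at ωB97M-V/def2-TZVP//B3LYP-D3(BJ)/def2-SVP in the gas phase.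

What does the standard state do? With the low modes treated in the same way, the step has a barrier of 29.8 kcal/mol in free energy (low modes after Grimme, 1 M) above the separated molecules at ωB97M-V/def2-TZVP//B3LYP-D3(BJ)/def2-SVP in the gas phase. The harmonic treatment, on the same standard state, has a barrier of 29.5 kcal/mol in free energy (harmonic, 1 M) above the separated molecules at ωB97M-V/def2-TZVP//B3LYP-D3(BJ)/def2-SVP in the gas phase.

From where is the barrier counted? So far the zero has been the separated molecules. The two partners also form a complex, and that minimum at the reactant end of the path is a second zero. The step then shows a barrier of 25.9 kcal/mol in electronic energy above the complex of the two partners at ωB97M-V/def2-TZVP//B3LYP-D3(BJ)/def2-SVP in the gas phase. Its free-energy counterpart is a barrier of 27.4 kcal/mol in free energy (low modes after Grimme, 1 atm) above the complex of the two partners at ωB97M-V/def2-TZVP//B3LYP-D3(BJ)/def2-SVP in the gas phase.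

How far apart do the two zeros lie at the level used for the geometry? Counted from the complex of the two partners the barrier in electronic energy at B3LYP-D3(BJ)/def2-SVP in the gas phase is 13.3 kcal/mol higher than counted from the separated molecules. One caution: in a basis of this size each partner borrows the other's basis functions once the two are close, which lowers the complex and the transition state by a few kcal/mol against the separated molecules (basis-set superposition).

Where does the step lead? The path shows a -36.8 kcal/mol reaction energy in electronic energy between the minima at the two ends of the path at B3LYP-D3(BJ)/def2-SVP in the gas phase. The step has a -41.5 kcal/mol reaction energy in electronic energy between the minima at the two ends of the path at ωB97M-V/def2-TZVP//B3LYP-D3(BJ)/def2-SVP in the gas phase.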